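`C/[N+:2]([CH2-:8])=[CH:10]/[C:5](C)=[O:7].C[C:4]#[CH:6]`

Two bonds to make, C10-C6 and C8-C4, and none drawn as broken: `C/[N+:2]([CH2-:8])=[CH:10]/[C:5](C)=[O:7].C[C:4]#[CH:6]>>C[N:2]1[CH2:8][C:4](C)=[CH:6][C@H:10]1[C:5](C)=[O:7]`. The step drawn here, read from left to right, is a 1,3-dipolar cycloaddition of an azomethine ylide to an alkyne.

Note to self on who is who. The ylide `[CH2-:8]/[N+:2](C)=[CH:10]\[C:5](C)=[O:7]` has a three-atom chain, C8, N2 and C10. C8 is a methylene end with the formal negative charge. N2 carries the formal positive charge, a methyl group and a double bond to C10. C10 bears one hydrogen and an acetyl group, whose carbonyl carbon is C5 and whose oxygen is O7. The alkyne `[CH:6]#[C:4]C` is propyne: C6 is the terminal carbon with its hydrogen, and C4 is the internal carbon with the methyl group. Watch the pairing: C10 bonds to the terminal C6, and C8 bonds to the methyl-bearing C4. C6-C4 drops to a double bond, and N2-C10 to a single bond. New in the product `C[C:5](=[O:7])[C@@H:10]1[CH:6]=[C:4](C)[CH2:8][N:2]1C` is a five-membered ring of N2, C8, C4, C6 and C10, with no formal charge left on N2 or C8, and C10 is now a stereocentre carrying its hydrogen and the acetyl group.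

Geometries from B3LYP-D3(BJ)/def2-SVP; on them electronic energies in the gas phase, barriers from the separated molecules. -7.7 kcal/mol: by so much this step's barrier moves from B3LYP/def2-SVP, 13.1 kcal/mol, to B3LYP-D3(BJ)/def2-SVP, 5.4 kcal/mol. That move has a median of -7.8 kcal/mol in its class (49 steps computed alike) and runs from -9.4 kcal/mol to -6.9 kcal/mol in eight of ten: this step lies inside that span. For a next step of this class computed alike, add the class's median to its barrier at B3LYP/def2-SVP and allow 1.6 kcal/mol either way for the barrier at B3LYP-D3(BJ)/def2-SVP: eight of ten or more of the counted steps lay inside. Taken as it is, this step's barrier at B3LYP/def2-SVP misses the one at B3LYP-D3(BJ)/def2-SVP by 7.7 kcal/mol; once the median is added the distance is 0.1 kcal/mol (the sum: 5.3 kcal/mol): within the allowance. This step belongs to the 49 steps counted.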